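Question: how high is the barrier of the rearrangement `CCOC(=O)[C@H:3]([CH2:8][CH:4]=[CH2:5])[CH:7]=[CH2:2]>>CCOC(=O)/[CH:3]=[CH:7]\[CH2:2][CH2:5][CH:4]=[CH2:8]`, and what does that number depend on?

Read the reactant `CCOC(=O)[C@H:3]([CH2:8][CH:4]=[CH2:5])[CH:7]=[CH2:2]` as drawn. C3 carries the ethyl ester group, one hydrogen, the vinyl group made of C7 and C2, and the allyl chain that runs through C8 and C4 to C5. Both double bonds of the reactant end in a methylene group. In the product `CCOC(=O)/[CH:3]=[CH:7]\[CH2:2][CH2:5][CH:4]=[CH2:8]` the ester group stands on a double bond, with the ester and the chain on the same side of it. C5-C2 forms and C8-C3 breaks. C3-C7 rises to a double bond, and so does C4-C8. C7-C2 drops to a single bond, and so does C5-C4. At the transition state the reacting atoms form a ring of six atoms in a chair shape.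

The forecaster reasoned that the carbonyl group on an end carbon of one allyl-like fragment would spread out the radical or charge character building up there. It reasoned that this should bring the barrier below that of an unsubstituted hexadiene. Against this, the forecaster thought that the cis product would require a pseudoaxial ester on the chair, at some cost. For the reaction energy, the forecaster argued that the product should profit from a double bond conjugated with the ester carbonyl and bearing one substituent more. The cis geometry was expected to take back a part of that profit, so the step should release energy.

On the convention for the energies, the level is ωB97M-V/def2-TZVP//B3LYP-D3(BJ)/def2-SVP in the gas phase and the energies are given in electronic energy, unless something else is named; a barrier is counted from the reactant at its lowest located minimum. For the saddle point the calculation finds a barrier of 35.7 kcal/mol in electronic energy above the reactant at its lowest located minimum at ωB97M-V/def2-TZVP//B3LYP-D3(BJ)/def2-SVP in the gas phase. The blind forecast of 31.0 kcal/mol for the barrier in electronic energy above the reactant at its lowest located minimum at ωB97M-V/def2-TZVP//B3LYP-D3(BJ)/def2-SVP in the gas phase came out 4.7 kcal/mol too low. Between the two sides lies a reaction energy of -1.2 kcal/mol in electronic energy between the separate, relaxed molecules of the two sides at ωB97M-V/def2-TZVP//B3LYP-D3(BJ)/def2-SVP in the gas phase. As for that balance, the blind forecast of -6.0 kcal/mol for the reaction energy in electronic energy between the separate, relaxed molecules of the two sides at ωB97M-V/def2-TZVP//B3LYP-D3(BJ)/def2-SVP in the gas phase came out 4.8 kcal/mol too low.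

Now the kind of energy, one correction at a time. With the vibrations in their ground state, going from electronic energy to electronic energy with zero-point energy at B3LYP-D3(BJ)/def2-SVP in the gas phase moves the barrier, counted from the reactant at its lowest located minimum, by 0.4 kcal/mol, which counts as about the same. Next, going from electronic energy to enthalpy at B3LYP-D3(BJ)/def2-SVP in the gas phase lowers the barrier, counted from the reactant at its lowest located minimum, by 1.3 kcal/mol. The thermal free energy comes out as a barrier of 37.2 kcal/mol in free energy (harmonic, 1 atm) above the reactant at its lowest located minimum at ωB97M-V/def2-TZVP//B3LYP-D3(BJ)/def2-SVP in the gas phase. With the other treatment of the soft vibrations, going from electronic energy to free energy (low modes after Grimme, 1 atm) at B3LYP-D3(BJ)/def2-SVP in the gas phase moves the barrier, counted from the reactant at its lowest located minimum, by 0.8 kcal/mol, which counts as about the same. The standard state of a free energy for dissolved species is a fixed reference concentration of one mole per litre in place of a reference pressure. Referred to that state, the saddle point has a barrier of 37.2 kcal/mol in free energy (harmonic, 1 M) above the reactant at its lowest located minimum at ωB97M-V/def2-TZVP//B3LYP-D3(BJ)/def2-SVP in the gas phase.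

Last comes the level of theory: keeping the structures of the saddle point and of the minima on both sides as B3LYP-D3(BJ)/def2-SVP gave them, the barrier in electronic energy above the reactant at its lowest located minimum in the gas phase is 28.0 kcal/mol at B3LYP-D3(BJ)/def2-SVP, 30.1 kcal/mol at PBE0-D3(BJ)/def2-SVP, 35.6 kcal/mol at ωB97X-D/def2-SVP, 36.3 kcal/mol at ωB97X-D/def2-TZVP and 35.7 kcal/mol at ωB97M-V/def2-TZVP.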